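`C[C:7]1(C)[CH:3]=[CH:1][CH:5]=[CH:9][S:4]1`

Start with the bonds: what happens to S4-C7, and what else has to be made and broken, in `C[C:7]1(C)[CH:3]=[CH:1][CH:5]=[CH:9][S:4]1>>C[C:7](C)=[CH:3]/[CH:1]=[CH:5]\[CH:9]=[S:4]`? The step drawn here, read from left to right, is a six-electron ring opening of a 2H-thiopyran, in which the bond from sulfur to the saturated ring carbon breaks, to an open-chain thiocarbonyl compound with a cis middle double bond. What do you have on the left? You have a six-membered ring of S4, C7, C3, C1, C5 and C9, with one sulfur and five carbons. C7 is the saturated ring carbon: it bears two methyl groups and is bonded to S4 and C3. C3-C1 and C5-C9 are the ring's double bonds, and C1-C5 between them is single. And on the right? S4-C7 breaks and the ring opens. S4-C9, C7-C3 and C1-C5 each rises to a double bond, while C3-C1 and C5-C9 each drops to a single bond. C7 bears its two methyl groups and a double bond to C3, and S4 is the thiocarbonyl sulfur at the end of the chain, bonded to C9.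

In this class one molecule passes through the saddle point; level, geometries and harmonic frequencies: B3LYP-D3(BJ)/def2-SVP, gas phase; both barriers count from the reactant at its lowest located minimum. Vibrations keep half a quantum each even at absolute zero: the zero-point energy; its change on the way to the saddle point goes into the barrier. With zero-point energy the barrier of this step reads 21.3 kcal/mol, in electronic energy 22.6 kcal/mol: they differ by the correction, -1.3 kcal/mol. Over 53 counted steps of the class: a median correction of -1.4 kcal/mol, -1.5 kcal/mol to -1.2 kcal/mol for four in five; this step's correction lies inside that range. The rule to carry over: electronic barrier less 1.4 kcal/mol gives the barrier with zero-point energy, within 0.2 kcal/mol for at least four in five counted steps. Checked on this step itself: 21.2 kcal/mol from the rule, 21.3 kcal/mol from the calculation, a distance of 0.1 kcal/mol, inside the margin. This step's electronic barrier is better taken from ωB97M-V/def2-TZVP, which on the same geometries gives 30.9 kcal/mol.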